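In `[N-:4]=[N+:5]=[O:7].Fc1cc(F)cc([C:1]#[CH:2])c1>>Fc1cc(F)cc(-[c:1]2[n:4][n:5][o:7][cH:2]2)c1` the bonds to be made are O7-C2 and N4-C1. What has to be broken? The drawing shows no bond that comes apart: O7-N5 and N5-N4 are drawn double in the reactant and stand as ring bonds in the product, and C2-C1 is drawn triple in the alkyne and stands as a ring bond there too. C1 carries the difluorophenyl ring and C2 its hydrogen, so N4 ends up on the substituted carbon and O7 on the carbon bearing hydrogen. The product ring has five atoms: C1, N4, N5, O7 and C2.

The step drawn here, read from left to right, is a 1,3-dipolar cycloaddition of nitrous oxide to an alkyne.

What has to be known before any number means anything? First, which structures it belongs to. The saddle point and the minima on both sides were optimised at B3LYP-D3(BJ)/def2-SVP in the gas phase. At the saddle point the reacting atoms form a ring of five atoms. M06-2X/6-31G(d) and PBE0-D3(BJ)/def2-SVP are single points on those structures. Two questions stay open. What does each of these two levels do to the barrier? And how high is the barrier at each of the three?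

Unless something else is named, an energy here is an electronic energy at B3LYP-D3(BJ)/def2-SVP in the gas phase and a barrier is counted from the separated molecules. Start with the shifts. Set against B3LYP-D3(BJ)/def2-SVP, M06-2X/6-31G(d)//B3LYP-D3(BJ)/def2-SVP raises the barrier, counted from the separated molecules, by 3.6 kcal/mol; both barriers are in electronic energy in the gas phase. And the remaining level? Set against B3LYP-D3(BJ)/def2-SVP, PBE0-D3(BJ)/def2-SVP//B3LYP-D3(BJ)/def2-SVP moves the barrier, counted from the separated molecules, by 0.4 kcal/mol: the two values count as about the same; both barriers are in electronic energy in the gas phase.

Shifts alone leave the height open. What height belongs to each level? In the calculation, keeping the structures of the saddle point and of the minima on both sides as B3LYP-D3(BJ)/def2-SVP gave them, the barrier in electronic energy above the separated molecules in the gas phase is 24.6 kcal/mol at B3LYP-D3(BJ)/def2-SVP, 28.2 kcal/mol at M06-2X/6-31G(d) and 25.0 kcal/mol at PBE0-D3(BJ)/def2-SVP.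

A sceptic still has to ask about the two ends of the drawn equation. What energy separates the separate molecules on the left from the ring on the right? The calculation gives a reaction energy of -44.7 kcal/mol between the separate, relaxed molecules of the two sides, in electronic energy at B3LYP-D3(BJ)/def2-SVP in the gas phase. Next comes a reaction energy of -51.1 kcal/mol between the separate, relaxed molecules of the two sides, in electronic energy at M06-2X/6-31G(d)//B3LYP-D3(BJ)/def2-SVP in the gas phase. The remaining value is a reaction energy of -50.7 kcal/mol between the separate, relaxed molecules of the two sides, in electronic energy at PBE0-D3(BJ)/def2-SVP//B3LYP-D3(BJ)/def2-SVP in the gas phase.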